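`O=C[C@@H]1[C@@H](c2ccco2)[C@H:8]2[CH:6]=[CH:3][C@@H:5]1[C:7](=O)[O:1]2`

The bonds in question are C5-C7 and C8-O1, in the reaction `O=C[C@@H]1[C@@H](c2ccco2)[C@H:8]2[CH:6]=[CH:3][C@@H:5]1[C:7](=O)[O:1]2>>O=[C:7]=[O:1].O=C[C@@H]1[C@@H](c2ccco2)[CH:8]=[CH:6][CH:3]=[CH:5]1`. For anyone planning around this molecule, the place to start is the carbon ring of the reactant, which has six atoms and one double bond. Its members C5 and C8 each bear one hydrogen. C3 and C6 lie between them on one side and share the ring's double bond, with C3 bonded to C5 and C6 bonded to C8. On the other side, C5 is bonded to a carbon that carries a formyl group, and C8 to a carbon that carries a furyl group, and these two carbons are bonded to each other. A cyclic ester link spans the ring: C7, which bears a carbonyl oxygen, sits on C5, and O1 joins C7 to C8. In the reaction, two bonds break and none forms: C5-C7 breaks and C8-O1 breaks, and the link comes away as a molecule of its own, where O1-C7 rises to a double bond and C7 now bears nothing but its two oxygens. In the ring, C3-C6 drops to a single bond, and C5-C3 and C6-C8 each rise to a double bond, which makes the product ring a diene with C5 and C8 at its ends. A card (a summary in numbers, counted over reactions of one class) of this reaction's class rests on 34 reactions that we have computed ourselves; each is, as drawn, a retro-Diels-Alder loss of carbon dioxide from the bicyclic adduct of a 2-pyrone and an alkene; they all start from the adduct of 2-pyrone and an (E)-1,2-disubstituted alkene. At ωB97M-V/def2-TZVP//B3LYP-D3(BJ)/def2-SVP in the gas phase, all energies are electronic; a barrier counts from the minimum at the reactant end of the path. The barriers on the card centre on a median of 39.5 kcal/mol and, for eight of ten, stay between 38.1 kcal/mol and 40.4 kcal/mol. Estimating each member by the median of all the others gives a mean absolute error of 0.8 kcal/mol, and 94% of the members come out within two kcal/mol. The other members' median gives this reaction 39.5 kcal/mol. Calculated, this reaction's barrier is 38.3 kcal/mol. Against the card's middle eight tenths this barrier lies inside the span. The estimate is 1.2 kcal/mol too high; this miss is larger than the card's mean error, 0.8 kcal/mol. At the saddle point, in eight of ten of the card's reactions C5-C7 measures between 1.77 Å and 1.81 Å; the card's estimate is 1.79 Å, the calculated length 1.78 Å; in eight of ten of the card's reactions C8-O1 measures between 2.15 Å and 2.21 Å; the card's estimate is 2.18 Å, the calculated length 2.21 Å.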